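Which bonds change in this step, and what stands on each side of it?

Let us begin at the reacting atoms, in the reaction as drawn: `C[C:9]1=[CH:5][CH:4]=[CH:6][CH2:7][S:10](=O)(=O)[CH2:1]1>>C[C:9](/[CH:5]=[CH:4]\[CH:6]=[CH2:7])=[CH2:1].O=[S:10]=O`. S10 carries two doubly bonded oxygens and stands between two methylene carbons, C1 and C7. The neighbour of C1 is C9, which bears the methyl group; the neighbour of C7 is C6, which bears a single hydrogen. The step drawn here, read from left to right, is a cheletropic loss of sulfur dioxide from a 2,7-dihydrothiepine 1,1-dioxide to a hexa-1,3,5-triene whose middle double bond is cis along the chain.

On the left stands one molecule, `C[C:9]1=[CH:5][CH:4]=[CH:6][CH2:7][S:10](=O)(=O)[CH2:1]1`, a seven-membered ring of six carbons and one sulfur, with C5-C9 and C6-C4 drawn as double bonds. On the right stand two molecules: the open chain `[CH2:7]=[CH:6]/[CH:4]=[CH:5]\[C:9](=[CH2:1])C`, six carbons long with the methyl group as its branch, and sulfur dioxide, `O=[S:10]=O`, which holds S10 and its two oxygens. Two bonds break, C7-S10 and C1-S10, and these are the bonds that open the ring. No pair of atoms that was apart on the left is joined on the right. Along the carbon chain, C7-C6 rises to a double bond, as do C9-C1 and C4-C5, while C6-C4 and C5-C9 each drop to a single bond. C1 and C7 are now the two methylene ends of the chain.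

One set of geometries, optimised at B3LYP-D3(BJ)/def2-SVP, serves both levels; reaction energies are differences between the separate, relaxed molecules of the two sides; electronic energies in the gas phase are used throughout. For this step the calculation gives a reaction energy of 15.6 kcal/mol at B3LYP-D3(BJ)/def2-SVP and of 23.7 kcal/mol at ωB97M-V/def2-TZVP, a shift of +8.1 kcal/mol. Within the class, over 137 counted steps, the shift has its median at +7.2 kcal/mol; +5.3 kcal/mol to +8.6 kcal/mol holds eight of ten; this step, one of those counted, lies inside that span. Given a further step of the class, add 7.2 kcal/mol to its reaction energy at B3LYP-D3(BJ)/def2-SVP to estimate the one at ωB97M-V/def2-TZVP, usually to within 1.9 kcal/mol (how far that span reaches from its median); such a margin covers the move from one level to the other and says nothing of the error left at the second. Applied to this step, the rule turns 15.6 kcal/mol into 22.8 kcal/mol (plus 7.2 kcal/mol); the value computed at ωB97M-V/def2-TZVP is 23.7 kcal/mol; the two values lie 0.9 kcal/mol apart, inside the margin.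

How often such an estimate holds was counted on some computed cases of the class; for further cases it may hold less often.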